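Which bonds have to be broken, which change their order in `CC(C)(C)[C:9]1=[C:10](c2ccco2)[C:8](=[O:3])[C:7](=[O:5])[O:1]1>>CC(C)(C)[C:9]([C:10](c1ccco1)=[C:8]=[O:3])=[O:1].[C-:7]#[O+:5]`, and how high is the barrier of this step? As drawn, from left to right, this step is a loss of carbon monoxide from a furan-2,3-dione to an alpha-oxoketene.

The bonds to be broken are O1-C7 and C7-C8. No bond has to be made between atoms that were apart; the other changes are changes of order between atoms already joined.

The reactant is built on a five-membered ring of four carbons and one oxygen. Going round it, O1 is bonded to C9, C9 to C10 by a double bond, C10 to C8, C8 to C7, and C7 back to O1. C8 carries O3 as a ketone oxygen. C7 carries O5 as a carbonyl oxygen and is bonded to O1, O5 and C8 alone. C9 bears a tert-butyl group. C10 bears a furan ring, attached through the carbon next to the furan oxygen. Neither the furan ring nor the tert-butyl group has a bond that changes as drawn.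

With O1-C7 and C7-C8 broken, C7 departs with O5 alone as the carbon monoxide. C7-O5 is drawn there as a triple bond, with a formal negative charge on C7 and a formal positive charge on O5. O1-C9 rises to a double bond, C10-C9 drops to a single bond, and C8-C10 rises to a double bond. The organic product is an open chain: C9 is now a ketone carbon bearing O1, the tert-butyl group and C10, and C10, with its furan ring, is joined by a double bond to C8, which holds O3 by a double bond of its own.

Gas phase, electronic energies, barriers from the reactant at its lowest located minimum; the geometries come from B3LYP-D3(BJ)/def2-SVP. At B3LYP/def2-SVP this step's barrier is 36.0 kcal/mol, at B3LYP-D3(BJ)/def2-SVP 34.8 kcal/mol: a move by -1.2 kcal/mol. That move has a median of -0.5 kcal/mol in its class (219 steps computed alike) and runs from -1.0 kcal/mol to -0.2 kcal/mol in eight of ten: this step lies under the lower end of that span. Between B3LYP/def2-SVP and B3LYP-D3(BJ)/def2-SVP the class's median move is small, -0.5 kcal/mol: on a next step of this class computed alike it is the allowance that counts: 0.5 kcal/mol around the barrier at B3LYP/def2-SVP with the median added, as in eight of ten or more of these steps. Held against this step: the sum, 35.5 kcal/mol, lies 0.7 kcal/mol from the barrier at B3LYP-D3(BJ)/def2-SVP, 34.8 kcal/mol: outside the allowance.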